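`C[S@@:2](=[O:4])[S:6][CH:1](CC#N)CC#N`

C1 bears two cyanomethyl groups, the hydrogen H1 and the sulfur S6. S6 is joined to S2, and S2 bears a methyl group and the oxygen O4. The step as drawn runs `C[S@@:2](=[O:4])[S:6][CH:1](CC#N)CC#N>>C[S:2][OH:4].N#CC[C:1](CC#N)=[S:6]`. As drawn, from left to right, this step is a syn elimination of a thiosulfinate over five centres, giving a thiocarbonyl compound and a sulfenic acid. H1-O4 forms, while H1-C1 and S6-S2 break. C1-S6 rises to a double bond, and S2-O4 drops to a single bond. The reacting atoms C1, S6, S2, O4 and H1 form a ring of five atoms at the transition state.

The forecaster reasoned that the weak sulfur-sulfur bond would make the leaving step easier. The forecaster reasoned that the cyano groups would make H1 somewhat more acidic and would lower the barrier. The forecaster assumed that the step would need no charge separation. For the overall energy, the forecaster judged that the new oxygen-hydrogen bond would be strong and that the new carbon-sulfur pi bond would be weak. It expected the sulfinyl sulfur-oxygen bond to give up its partial double-bond character. It expected the products to lie above the reactant in energy.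

How high, then, is the saddle point? Unless something else is named, an energy here is an electronic energy at ωB97M-V/def2-TZVP on geometries from B3LYP-D3(BJ)/def2-SVP in the gas phase and a barrier is counted from the reactant at its lowest located minimum. The calculation gives a 26.0 kcal/mol barrier above the reactant at its lowest located minimum, in electronic energy at ωB97M-V/def2-TZVP//B3LYP-D3(BJ)/def2-SVP in the gas phase. The blind forecast of 28.0 kcal/mol for the barrier in electronic energy above the reactant at its lowest located minimum at ωB97M-V/def2-TZVP//B3LYP-D3(BJ)/def2-SVP in the gas phase turned out 2.0 kcal/mol too high, which counts as a hit.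

The count can also begin at another zero, and the path's own end offers one, with a 25.6 kcal/mol barrier above the minimum at the reactant end of the path, in electronic energy at ωB97M-V/def2-TZVP//B3LYP-D3(BJ)/def2-SVP in the gas phase.

The level of theory is the next thing to vary. Side by side, on the geometries optimised at B3LYP-D3(BJ)/def2-SVP, the saddle point's and those of the minima on both sides, the barrier in electronic energy above the reactant at its lowest located minimum in the gas phase comes to 15.7 kcal/mol at B3LYP-D3(BJ)/def2-SVP, 19.8 kcal/mol at B3LYP-D3(BJ)/6-31G(d), 19.9 kcal/mol at M06-2X/6-31G(d) and 26.0 kcal/mol at ωB97M-V/def2-TZVP. Each of the two small-basis single points can be set against the geometry's own level. For the first, going from B3LYP-D3(BJ)/def2-SVP to B3LYP-D3(BJ)/6-31G(d)//B3LYP-D3(BJ)/def2-SVP, in electronic energy in the gas phase, raises the barrier, counted from the reactant at its lowest located minimum, by 4.1 kcal/mol. For the second, going from B3LYP-D3(BJ)/def2-SVP to M06-2X/6-31G(d)//B3LYP-D3(BJ)/def2-SVP, in electronic energy in the gas phase, raises the barrier, counted from the reactant at its lowest located minimum, by 4.2 kcal/mol.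

What remains is where the step leads. The path ends with an 18.9 kcal/mol reaction energy between the minima at the two ends of the path, in electronic energy at ωB97M-V/def2-TZVP//B3LYP-D3(BJ)/def2-SVP in the gas phase. The geometry's own level has a 9.5 kcal/mol reaction energy between the minima at the two ends of the path, in electronic energy at B3LYP-D3(BJ)/def2-SVP in the gas phase. The separated products come with a 21.9 kcal/mol reaction energy between the separate, relaxed molecules of the two sides, in electronic energy at ωB97M-V/def2-TZVP//B3LYP-D3(BJ)/def2-SVP in the gas phase. The blind forecast of 8.0 kcal/mol for the reaction energy in electronic energy between the separate, relaxed molecules of the two sides at ωB97M-V/def2-TZVP//B3LYP-D3(BJ)/def2-SVP in the gas phase turned out 13.9 kcal/mol too low.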